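The bonds to be made and broken are read from the two sides of the drawing: `CC(=O)c1ccc([N+:2]([CH-:3][CH:4]=[CH2:8])=[CH2:1])cc1>>CC(=O)c1ccc([N:2]2[CH:3]=[CH:4][CH2:8][CH2:1]2)cc1`. The step drawn here, read from left to right, is a 1,5-electrocyclisation of a C-vinyl azomethine ylide. C1-C8 is the one new bond, and it links two carbons that stand unbonded on the left side. No bond is lost outright: every atom pair joined on the left side remains joined on the right. Elsewhere the drawing changes the order of a bond while its atoms stay joined: N2-C1 drops to a single bond, C4-C8 drops to a single bond, and C3-C4 rises to a double bond. The reactant is overall neutral and has its five reacting atoms in an open chain, with two formal charges: a positive one on N2 and a negative one on C3. The ends of the new bond are both methylene carbons: C1 is attached to N2, and C8 is the terminal carbon of the vinyl group. C3 and C4 each carry one hydrogen. The one substituent other than hydrogen on the reacting atoms stands on N2: a phenyl ring with an acetyl group para to the nitrogen. The product is a neutral molecule with no formal charges, in which the new bond closes a five-membered ring of N2, C3, C4, C8 and C1. Geometries, harmonic frequencies and energies are all computed at B3LYP-D3(BJ)/def2-SVP in the gas phase; the class is one in which one molecule becomes another; the two reaction energies told here are taken between the reactant and the product, each at its lowest located minimum, as the product side's energy less the reactant side's; free energies are for ideal gases at 298.15 K, each species at 1 atm. This step has an electronic reaction energy of -45.6 kcal/mol; in free energy it stands at -42.7 kcal/mol: a correction of +2.9 kcal/mol. The entropy term alone comes to +0.9 kcal/mol: as many molecules leave as entered, and what changes is mostly vibration; the remaining +2.0 kcal/mol of the correction comes from zero-point energy and thermal enthalpy. Across all classes, over 14,077 computed steps in which one molecule becomes another (none larger than 26 non-hydrogen atoms), around a median of 0.0 kcal/mol, four in five of the corrections lie from -1.7 kcal/mol to +2.8 kcal/mol; without a class to go by, the estimate is the electronic reaction energy itself, give or take 2.8 kcal/mol. +2.7 kcal/mol is the median correction of 124 counted steps of this one class; four in five of them lie from +2.1 kcal/mol to +3.2 kcal/mol; this step's own correction lies inside that range. For a further step of the class: add 2.7 kcal/mol to its electronic reaction energy to obtain the one in free energy; margin 0.6 kcal/mol (how far that range reaches from its median); neither margin says how accurate a reaction energy is at this level: each measures the spread of the correction. Here the rule by the count of molecules leaves -45.6 kcal/mol as it stands, and the calculation gives -42.7 kcal/mol: a gap of 2.9 kcal/mol, outside that rule's margin of 2.8 kcal/mol. With the class's median instead, -45.6 kcal/mol plus 2.7 kcal/mol makes -42.9 kcal/mol, 0.2 kcal/mol away from the computed -42.7 kcal/mol, inside the class's margin of 0.6 kcal/mol; here the class's rule comes nearer.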